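`C[N+:8](=[CH2:9])[N-:5]C(=O)C(F)(F)F.FC(F)(F)C[C:7]#[CH:4]>>C[N:8]1[CH2:9][C:7](CC(F)(F)F)=[CH:4][N:5]1C(=O)C(F)(F)F`

`C[N+:8](=[CH2:9])[N-:5]C(=O)C(F)(F)F.c1cc(C[C:7]#[CH:4])co1>>C[N:8]1[CH2:9][C:7](Cc2ccoc2)=[CH:4][N:5]1C(=O)C(F)(F)F`

As drawn, from left to right, either reaction is a 1,3-dipolar cycloaddition of an azomethine imine to an alkyne.

What stays the same in both reactions is the azomethine imine, one and the same molecule in the trifluoromethyl member and the 3-furyl member. Its reacting chain runs C9, N8, N5. C9 is a methylene end, double-bonded to N8. N8 carries a methyl group and the formal positive charge. N5 carries the formal negative charge and a trifluoroacetyl group. The reacting end of the alkyne is also the same in both: a terminal triple bond, C7-C4, with a hydrogen on C4 and a methylene group on C7.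

In both members two new bonds form, C9-C7 and N5-C4. C9-N8 drops to a single bond, and C7-C4 goes from a triple bond to a double bond. No atom leaves.

The one group that changes hangs on the methylene of the alkyne: a trifluoromethyl group in the trifluoromethyl member, a 3-furyl group in the 3-furyl member. That methylene is bonded to C7, which gains a bond, so the changed group stands one carbon removed from C7 and sits on no reacting atom.

Each product is a five-membered ring with its two nitrogens side by side, one bearing the methyl group and the other the trifluoroacetyl group. The ring double bond lies between C7 and C4, and C7 keeps the methylene with the changed group.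

The kind of energy and the medium stay the same throughout: electronic energy, in the gas phase; the geometries come from B3LYP-D3(BJ)/def2-SVP for both levels; at 1.0 kcal/mol or less a gap counts as too close to call; a barrier means, for both members, the height above the separated molecules.

The trifluoromethyl member's barrier stands at 5.6 kcal/mol and the 3-furyl member's at 5.1 kcal/mol at B3LYP-D3(BJ)/def2-SVP, a gap of 0.5 kcal/mol: too close to call.

The barriers at ωB97M-V/def2-TZVP are 12.5 kcal/mol for the trifluoromethyl member and 11.3 kcal/mol for the 3-furyl member, a gap of 1.2 kcal/mol with the 3-furyl member as the lower.

The trifluoromethyl member's barrier moves by +6.9 kcal/mol from B3LYP-D3(BJ)/def2-SVP to ωB97M-V/def2-TZVP, the 3-furyl member's by +6.2 kcal/mol: the gap (the 3-furyl member's barrier less the trifluoromethyl member's) goes from -0.5 kcal/mol to -1.2 kcal/mol and so moves by 0.7 kcal/mol.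

Over 150 counted pairs, made of 171 reactions of this class, by size, the median move is 5.2 kcal/mol for a barrier and 0.3 kcal/mol for a gap, and eight gaps of ten move by 0.8 kcal/mol or less; where the gap is called at B3LYP-D3(BJ)/def2-SVP, in 104 pairs, the order holds at ωB97M-V/def2-TZVP in 97, turns in none and is too close to call in 7; the class's count takes in this pair too.

For a further pair of this class, carry the gap over from B3LYP-D3(BJ)/def2-SVP to ωB97M-V/def2-TZVP unchanged and allow 0.8 kcal/mol, which covers eight cases of ten; a barrier by itself moves by 5.2 kcal/mol in the median, at least twice as far as a gap (0.3 kcal/mol); what is counted is what the change of level does to a pair's gap, not the error of either level.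

For this pair the gap's move is 0.7 kcal/mol: within the 0.8 kcal/mol that covers eight cases of ten; at B3LYP-D3(BJ)/def2-SVP the two are too close to call; at ωB97M-V/def2-TZVP the 3-furyl member has the lower barrier.

How often such an estimate holds was counted on some computed cases of the class; for further cases it may hold less often.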